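`C/[C:6]([CH3:4])=[C:3](\c1ccc(Br)cc1)[CH:7]=[O:8]`

Two methyl groups sit on C6 of the reactant, and a para-bromophenyl ring and an aldehyde group sit on C3, the other alkene carbon: `C/[C:6]([CH3:4])=[C:3](\c1ccc(Br)cc1)[CH:7]=[O:8]>>C[C:6](=[CH2:4])/[C:3](c1ccc(Br)cc1)=[CH:7]\[OH:8]`. As drawn, from left to right, this step is a [1,5] sigmatropic shift of hydrogen from a methyl group, cis to the carbonyl group, to the oxygen of an enone or enal, giving a dienol. The methyl carbon that gives up hydrogen is C4, and in the aldehyde group C7 is double-bonded to O8. C4, C6, C3, C7 and O8 form a chain of five atoms, with C4 at one end and O8 at the other. H4 passes from C4 to O8: the H4-C4 bond breaks and the H4-O8 bond forms. C4-C6 rises to a double bond, and C6-C3 drops to a single bond. C3-C7 rises to a double bond, and C7-O8 drops to a single bond. The product `[CH2:4]=[C:6](C)/[C:3](=[CH:7]\[OH:8])c1ccc(Br)cc1` has a methylene end at C4 and a hydroxyl group on C7, and its two carbon-carbon double bonds are joined through the C6-C3 bond. A barrier is counted from the reactant at its lowest located minimum; no structure was relaxed in a solvent model: each such model acts on the gas-phase geometries as they are; one level serves throughout, B3LYP-D3(BJ)/def2-SVP, and the energies are electronic. For this step a barrier of 25.4 kcal/mol in the gas phase stands beside one of 26.2 kcal/mol in a conductor-like polarizable continuum model of acetonitrile, a shift of +0.8 kcal/mol with the change of medium. Among the steps counted for the class, 169 in all, the median of the shifts is +1.1 kcal/mol, and +0.7 kcal/mol to +1.5 kcal/mol is the span of eight in ten; this step belongs to those counted and lies within that span. When a further step of the class is taken up, the barrier in the conductor-like model of acetonitrile is estimated as the one in the gas phase plus 1.1 kcal/mol; that estimate has a margin of 0.4 kcal/mol (so far does the span reach from its median); what the margin covers is the shift's spread among the counted steps, not a model's error. With this step's own numbers the rule reads 25.4 kcal/mol plus 1.1 kcal/mol, or 26.5 kcal/mol; in the conductor-like model of acetonitrile the calculation finds 26.2 kcal/mol; the two lie 0.3 kcal/mol apart, inside the margin; had nothing been added, 0.8 kcal/mol would lie between the two.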